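Of the two new bonds in this step, which has come further at the transition state, and what does the step cost?

Here is the step, as drawn: `N#CC[N:7]=[N+:8]=[N-:9].C1CC[C:5](=[CH2:3])C1>>N#CC[N:7]1[N:8]=[N:9][CH2:3][C:5]12CCCC2`. Read the structures with me. As drawn, from left to right, this step is a 1,3-dipolar cycloaddition of an azide to an alkene. Partner A is `N#CC[N:7]=[N+:8]=[N-:9]`, which bears N7, N8 and N9, and partner B is `[CH2:3]=[C:5]1CCCC1`, which bears C3 and C5.

In partner A, a methylene group joins the cyano group to N7, and N7, N8 and N9 form a chain with N9 at its end. In partner B, C5 stands in a ring of five carbons, and C3 is a methylene end, double-bonded to C5. Now look at the product. N7 is bonded to C5 and N9 to C3, so a new ring of five atoms closes, and C5 becomes the atom shared by both rings. Two bonds form, N7-C5 and N9-C3. C5-C3 drops to a single bond. N7-N8 drops to a single bond as well.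

What is open? Do these changes run in one stage? Which partner gives electrons, and what does it cost to bend each partner into shape?

Go to the transition state, where the reacting atoms form a ring of five atoms. There the optimised structure has N7-C5 at 2.29 Å and N9-C3 at 2.03 Å at the transition state. For scale, take N7-C5 at 1.48 Å at the product end of the path and N9-C3 at 1.48 Å.

You need a yardstick for progress: by bond order is meant the Wiberg bond order in the IAO basis, by charge the IAO charge, at B3LYP-D3(BJ)/def2-SVP. So, which new bond has come further? N9-C3 is further along than N7-C5 at the transition state, because the bond order of N7-C5 at the transition state, 0.26, is smaller than that of N9-C3, 0.43. In numbers, N7-C5 has covered 28% of the way to its product bond order at the transition state, and N9-C3 has covered 43% of the way to its product bond order.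

Where does that place the saddle point between reactant and product? The two forming bonds have made 35% of their change in bond order on average, and the transition state is early. And the stages? Along the path the bonds change in one stage.

Now the electrons. Partner B has given up 0.18 e of charge at the transition state, and partner A has taken up 0.18 e of charge at the transition state.

Energies come next, and you need their convention: unless something else is named, an energy here is a free energy (harmonic, 1 M) at ωB97M-V/def2-TZVP on geometries from B3LYP-D3(BJ)/def2-SVP in the gas phase and a barrier is counted from the separated molecules. What does the bending cost? The electronic distortion energy of partner A at B3LYP-D3(BJ)/def2-SVP in the gas phase, 23.5 kcal/mol, is larger than that of partner B, 8.6 kcal/mol. And what do you get back once the partners meet? The calculation gives an electronic interaction energy of -20.5 kcal/mol between the two distorted partners at the transition state at B3LYP-D3(BJ)/def2-SVP in the gas phase.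

How high is the climb? In the calculation, the step has a 30.4 kcal/mol barrier at ωB97M-V/def2-TZVP//B3LYP-D3(BJ)/def2-SVP in the gas phase, in free energy (harmonic, 1 M), above the separated molecules.

Where does the step end? The computed path closes with a reaction energy of -17.3 kcal/mol at ωB97M-V/def2-TZVP//B3LYP-D3(BJ)/def2-SVP in the gas phase, in free energy (harmonic, 1 M), between the separate, relaxed molecules of the two sides.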